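Let us begin with what sits on the reacting atoms in `C[C:6]#[CH:2].COC(=O)c1ccc([S:5][OH:3])cc1>>COC(=O)c1ccc([S@@:5]([C:6](C)=[CH2:2])=[O:3])cc1`. On the alkyne, C6 carries the methyl group and C2 carries a single hydrogen. In the other molecule, S5 is bonded to a benzene ring with a methyl ester group at the para position. S5 also carries O3, and O3 bears H3. Reading across the arrow, we see that C6-S5 forms, C2-H3 forms and O3-H3 breaks. The two alkyne carbons are joined by a triple bond on the left and by a double bond on the right, and S5-O3 goes from a single bond to a double bond. C6 ends up with the methyl group and the sulfur, and C2 ends up as a methylene end.

The step drawn here, read from left to right, is a syn addition of a sulfenic acid to an alkyne over five centres, giving the vinyl sulfoxide.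

Now we have two questions for the board. How high is the saddle point of this step? And how much does that number change from one level of theory to another? The saddle point and the minima on both sides were optimised at B3LYP-D3(BJ)/def2-SVP, and every other level we name is a single point on those structures.

What follows is electronic energy at B3LYP-D3(BJ)/def2-SVP in the gas phase, with each barrier counted from the separated molecules, wherever nothing else is named.

We take the shifts one level at a time. Our first stop keeps the name of the same functional and takes another basis set: in electronic energy in the gas phase, the change from B3LYP-D3(BJ)/def2-SVP to B3LYP/6-31G(d)//B3LYP-D3(BJ)/def2-SVP raises the barrier, counted from the separated molecules, by 5.7 kcal/mol (this shift includes the effect of dropping the dispersion correction). Next on the board is a different functional with a different basis set, and in electronic energy in the gas phase, the change from B3LYP-D3(BJ)/def2-SVP to ωB97M-V/def2-TZVP//B3LYP-D3(BJ)/def2-SVP raises the barrier, counted from the separated molecules, by 6.1 kcal/mol. Then we write a third functional on the basis set of the geometry's own level, and in electronic energy in the gas phase, the change from B3LYP-D3(BJ)/def2-SVP to ωB97X-D/def2-SVP//B3LYP-D3(BJ)/def2-SVP raises the barrier, counted from the separated molecules, by 5.2 kcal/mol. Our final stop puts that third functional on the basis set of the stop before last: in electronic energy in the gas phase, the change from B3LYP-D3(BJ)/def2-SVP to ωB97X-D/def2-TZVP//B3LYP-D3(BJ)/def2-SVP raises the barrier, counted from the separated molecules, by 5.9 kcal/mol.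

With the shifts on the board, how high does the barrier stand at each level?

Keeping the structures of the saddle point and of the minima on both sides as B3LYP-D3(BJ)/def2-SVP gave them, the barrier in electronic energy above the separated molecules in the gas phase is 7.5 kcal/mol at B3LYP-D3(BJ)/def2-SVP, 13.2 kcal/mol at B3LYP/6-31G(d), 13.6 kcal/mol at ωB97M-V/def2-TZVP, 12.7 kcal/mol at ωB97X-D/def2-SVP and 13.4 kcal/mol at ωB97X-D/def2-TZVP.

What about the energy between the two sides of the arrow, taken at the same levels in the same sequence? The calculation gives a reaction energy of -23.7 kcal/mol in electronic energy between the separate, relaxed molecules of the two sides at B3LYP-D3(BJ)/def2-SVP in the gas phase. Beside it we write a reaction energy of -22.6 kcal/mol in electronic energy between the separate, relaxed molecules of the two sides at B3LYP/6-31G(d)//B3LYP-D3(BJ)/def2-SVP in the gas phase. Then come a reaction energy of -28.5 kcal/mol in electronic energy between the separate, relaxed molecules of the two sides at ωB97M-V/def2-TZVP//B3LYP-D3(BJ)/def2-SVP in the gas phase and a reaction energy of -22.9 kcal/mol in electronic energy between the separate, relaxed molecules of the two sides at ωB97X-D/def2-SVP//B3LYP-D3(BJ)/def2-SVP in the gas phase. We close the column with a reaction energy of -29.7 kcal/mol in electronic energy between the separate, relaxed molecules of the two sides at ωB97X-D/def2-TZVP//B3LYP-D3(BJ)/def2-SVP in the gas phase.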